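What has to happen in `C#[C:4][C:1](N)(N=C)[C-:7]=[NH2+:8]>>C#[C:4]/[C:7]([NH2:8])=[C:1](\N)N=C`, and how high is the barrier of that step?

C7-C4 is the new bond to make, and C1-C4 is the bond that breaks. What changes in this step is this: a carbon-carbon bond forms, a carbon-carbon bond breaks, a carbon-carbon single bond becomes a double bond and a carbon-nitrogen double bond becomes a single bond; the class of this step holds steps that start from one molecule, taken from a public data set and computed anew, that share one pattern of such changes with it. The sorting looks at the changing bonds and at which of them share an atom, at nothing beyond in the molecule; the members hold up to 9 non-hydrogen atoms.

Start with the reactant, an open chain with no ring. Its centre is C1, a carbon with four single bonds: one to C4, one to C7, one to an amino group and one to a nitrogen that is double-bonded to a methylene carbon. C4 is the inner carbon of a terminal ethynyl group. C7 bears no hydrogen, carries a formal negative charge and is double-bonded to N8. N8 holds two hydrogens and carries a formal positive charge, so the molecule as a whole is neutral.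

The ethynyl group is bound through C4 to C1 in the reactant and to C7 in the product. At the saddle point C1, C4 and C7 form a ring of three atoms, and N8 lies outside it. C7-N8 drops to a single bond, and C1-C7 rises to a double bond. The product carries no formal charge: C7 now bears the ethynyl group and N8 as an amino group, and C1 bears its amino group and the nitrogen with the methylene carbon.

One level throughout, B3LYP-D3(BJ)/def2-SVP, geometries and harmonic frequencies included; 298.15 K, an ideal gas at 1 atm; in this class one molecule passes through the saddle point; each barrier is taken from the minimum at the reactant end of the path. To reach a free energy of activation the electronic barrier is corrected for zero-point energy, for thermal enthalpy and, through minus the temperature times its change, for entropy. The electronic barrier of this step, 20.6 kcal/mol, becomes 19.6 kcal/mol in free energy: the correction amounts to -1.0 kcal/mol. Over 114 counted steps of the class: a median correction of -1.3 kcal/mol, -2.2 kcal/mol to -0.5 kcal/mol for four in five; this step's correction lies inside that range. With 1.3 kcal/mol taken off, the electronic barrier met the barrier in free energy within 0.9 kcal/mol in at least four of five counted steps; the same serves for a further step of the class. Here: 20.6 kcal/mol less 1.3 kcal/mol leaves 19.3 kcal/mol, against 19.6 kcal/mol computed: 0.3 kcal/mol apart, inside the margin.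

How often such an estimate holds was counted on some computed cases of the class; for further cases it may hold less often.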